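A forecaster working from the drawing alone could see the atoms, the groups and the bond that changes, while every calculated energy, length and charge stayed out of view. The reaction as drawn is `C[C:2](/[CH:7]=[N:5]/c1ccc(-c2ncco2)cc1)=[N+:9]=[N-:1]>>C[c:2]1[cH:7][n:5](-c2ccc(-c3ncco3)cc2)[n:1][n:9]1`. The step drawn here, read from left to right, is a ring closure of an alpha-diazoimine to a 1,2,3-triazole. C2 bears a methyl group and the diazo unit, whose terminal atom is N1. C2 is also joined to C7, and C7 is double-bonded to the imine nitrogen N5. N5 bears a benzene ring, and the para position of that ring carries an oxazole ring. The N5-N1 bond forms in this step, and no drawn bond breaks. The atoms C2, C7, N5, N1 and N9 make up the ring of the product.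

The forecaster reasoned that the imine as drawn should point the N5 lone pair at N1. It reasoned that no prior isomerization should be needed. The barrier would then be the cost of bending the diazo unit and bringing that lone pair into the terminal nitrogen. The aryl group on N5 should slightly reduce the nucleophilicity of that nitrogen and raise the barrier a little. The closure should have a strong driving force, and the forecaster inferred that the transition state should come early. The new bond should still be long at that point, with the ring only partly planarized. The forecaster concluded with a figure for the barrier and a figure for the N5-N1 distance at the transition state.

Now the calculation. What follows is electronic energy at ωB97M-V/def2-TZVP on geometries from B3LYP-D3(BJ)/def2-SVP in the gas phase wherever nothing else is named, with each barrier counted from the minimum at the reactant end of the path. The path has a single stage. The saddle point on this path has a single imaginary frequency of 165i cm-1. The climb to that saddle point is the next question. For the barrier itself, with the saddle point and the minima on both sides kept as optimised at B3LYP-D3(BJ)/def2-SVP, the barrier in electronic energy above the minimum at the reactant end of the path in the gas phase comes to 6.7 kcal/mol at B3LYP-D3(BJ)/def2-SVP, 7.1 kcal/mol at B3LYP/6-31G(d), 9.7 kcal/mol at M06-2X/6-31G(d), 9.0 kcal/mol at ωB97X-D/6-311+G(d,p) and 8.9 kcal/mol at ωB97M-V/def2-TZVP. The blind forecast of 12.0 kcal/mol for the barrier in electronic energy above the minimum at the reactant end of the path at ωB97M-V/def2-TZVP//B3LYP-D3(BJ)/def2-SVP in the gas phase lies 3.1 kcal/mol over the calculated value. Surrounding media enter through continuum models. In one case, going from the gas phase to the SMD (solvation model based on density) continuum model of acetonitrile at B3LYP-D3(BJ)/def2-SVP, in electronic energy, moves the barrier, counted from the minimum at the reactant end of the path, by 0.2 kcal/mol, which counts as about the same. In another, going from the gas phase to the SMD (solvation model based on density) continuum model of toluene at B3LYP-D3(BJ)/def2-SVP, in electronic energy, moves the barrier, counted from the minimum at the reactant end of the path, by 0.2 kcal/mol, which counts as about the same. The ring closure comes with a -25.6 kcal/mol reaction energy in electronic energy between the minima at the two ends of the path at ωB97M-V/def2-TZVP//B3LYP-D3(BJ)/def2-SVP in the gas phase.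

Geometry is the next question. The optimised saddle point has an N5-N1 distance of 2.30 Å at the transition state. The forecast of 2.05 Å for N5-N1 is 0.25 Å shorter than the calculated value. The closed ring has an N5-N1 distance of 1.35 Å at the product end of the path.

The electronic structure along the path remains. Here, by bond order is meant the Wiberg bond order in the IAO basis, by charge the IAO charge, at B3LYP-D3(BJ)/def2-SVP. The atoms of the new bond start with N5 with a charge of -0.30 e at the reactant end of the path and N1 with a charge of -0.07 e. The saddle point has N5 with a charge of -0.27 e at the transition state and N1 with a charge of -0.04 e. The new bond appears as N5-N1 with a bond order of 0.29. The chain around it shows C7-C2 with a bond order of 1.23, N5-C7 with a bond order of 1.62 and N9-N1 with a bond order of 2.23. In terms of progress, N5-N1 has covered 19% of the way to its product bond order. The blind forecast that the transition state would be early holds: this is an early transition state.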